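`C[N:9](C)[C@@:7]1(CC2CCCC2)[N:4]=[N:6]1`

C7-N4 and C7-N6 are the two bonds that break in `C[N:9](C)[C@@:7]1(CC2CCCC2)[N:4]=[N:6]1>>C[N:9](C)[C:7]CC1CCCC1.[N:4]#[N:6]`, and the drawing marks no bond that forms. The step drawn here, read from left to right, is a loss of dinitrogen from a diazirine to a carbene. The reactant `C[N:9](C)[C:7]1(CC2CCCC2)[N:4]=[N:6]1` has a three-membered ring of C7, N4 and N6, in which N4 and N6 are joined by a double bond and each is singly bonded to C7. C7 is the sole carbon of this ring and carries two substituents outside it. One is a dimethylamino group, attached through its nitrogen N9, which bears two methyl groups. The other is a cyclopentylmethyl group, attached through its methylene carbon, whose neighbour is a carbon of a saturated five-membered ring. C7 bears no hydrogen, and N4 and N6 carry no substituents. Of the two products, `[N:4]#[N:6]` is dinitrogen, in which N4 and N6 are joined by a triple bond and hold no bond to carbon. The other product, `C[N:9](C)[C:7]CC1CCCC1`, is the carbene: the ring is gone, and C7 now has just two bonds, to N9 and to the methylene carbon. Electronic energies in the gas phase, barriers from the reactant at its lowest located minimum; both levels on geometries from B3LYP-D3(BJ)/def2-SVP. Between B3LYP/def2-SVP and B3LYP-D3(BJ)/def2-SVP this step's barrier moves by +0.4 kcal/mol: from 16.8 kcal/mol to 17.2 kcal/mol. The class's own record, 57 steps computed alike: a median move of -0.2 kcal/mol, eight of ten from -0.9 kcal/mol to +0.7 kcal/mol: this step lies inside that span. In the median the class hardly moves, by -0.2 kcal/mol: what matters is the allowance; for a next step of this class computed alike, add the class's median to its barrier at B3LYP/def2-SVP and allow 0.9 kcal/mol either way for the barrier at B3LYP-D3(BJ)/def2-SVP: it held in eight of ten or more of these steps. With nothing added this step's barriers at B3LYP/def2-SVP and at B3LYP-D3(BJ)/def2-SVP lie 0.4 kcal/mol apart; the class's median added gives a sum of 16.6 kcal/mol, 0.6 kcal/mol away: within the allowance; for this one step adding the median widens the miss. This step belongs to the 57 steps counted.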